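`CC(=O)[C:1]#[N+:2][O-:7].CCS[CH:4]=[CH2:3]`

Which bonds are made and broken between C1, C3, C4 and O7 can be read from the labelled reaction: `CC(=O)[C:1]#[N+:2][O-:7].CCS[CH:4]=[CH2:3]>>CCS[C@@H:4]1[O:7][N:2]=[C:1](C(C)=O)[CH2:3]1`. The step drawn here, read from left to right, is a 1,3-dipolar cycloaddition of a nitrile oxide to an alkene. The nitrile oxide `CC(=O)[C:1]#[N+:2][O-:7]` carries its three reacting atoms as C1, N2 and O7: C1 is triply bonded to N2, N2 bears a formal positive charge, and O7, singly bonded to N2, bears a formal negative charge. The only substituent on C1 is an acetyl group, attached through its carbonyl carbon. The alkene `[CH2:3]=[CH:4]SCC` is ethyl vinyl sulfide. In it, C3 is a terminal methylene carbon and C4 is the carbon doubly bonded to it; C4 also bears one hydrogen and the sulfur atom, and the sulfur carries an ethyl group. The pairing as drawn joins C1 to the methylene end, C3, and O7 to the sulfur-bearing carbon, C4. Thus C1-C3 forms and O7-C4 forms, and no bond is drawn as breaking outright. C3-C4 drops to a single bond, and the triple bond C1-N2 drops to a double bond. The formal charges on N2 and O7 are absent from the product as drawn. At the saddle point the reacting atoms form a ring of five atoms. New in the product is a neutral five-membered ring containing oxygen and nitrogen: C1 bears the acetyl group and a double bond to N2, C3 is a ring methylene, and C4 bears hydrogen, the ethylthio group and O7, as a stereocentre drawn in one configuration. On geometries from B3LYP-D3(BJ)/def2-SVP throughout: electronic energies in the gas phase, with barriers from the complex of the two partners. Counted from the separated molecules this step's barrier at B3LYP-D3(BJ)/def2-SVP is 1.6 kcal/mol: the two first bind to a complex 8.2 kcal/mol below them, and it is from that complex that the climb to the saddle point starts; so the barriers here count from it. Keep basis-set superposition in mind: with a double-zeta basis, partners that sit close use each other's basis functions, so the complex and the saddle point both come out a few kcal/mol too low relative to the separated molecules. 9.8 kcal/mol at B3LYP-D3(BJ)/def2-SVP, 9.3 kcal/mol at B3LYP-D3(BJ)/def2-TZVP: this step's barrier moves by -0.5 kcal/mol between the two. Over 1,474 steps of the class, computed alike, that change has a median of +0.7 kcal/mol; its middle eight tenths run from +0.1 kcal/mol to +1.2 kcal/mol: this step lies under the lower end of that span. What to allow for on a next step of this class computed alike: 0.6 kcal/mol around the barrier at B3LYP-D3(BJ)/def2-SVP with the class's median added, as in eight of ten or more of these steps. This step's own sum, 10.5 kcal/mol, misses its barrier at B3LYP-D3(BJ)/def2-TZVP by 1.2 kcal/mol: more than the allowance; without the median added the miss is 0.5 kcal/mol; this step is itself among the 1,474 steps counted.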